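How much energy does it cost the phthalimide oxyl to take one particular hydrogen from this substrate?

We write the reaction on the board: `c1cc(cc(c1)S(=O)(N1CC[C@H]([CH2:8]1)N(C)c1c2c(ncn1)[nH]cc2)=O)C.C1([N:6](C(=O)c2c1cccc2)[O:9])=O>>c1c(S(N2[CH:8][C@H](N(c3ncnc4[nH]ccc34)C)CC2)(=O)=O)cc(C)cc1.C1(c2ccccc2C([N:6]1[OH:9])=O)=O`

As drawn, the step is a hydrogen atom transfer to the phthalimide N-oxyl radical.

Let us read the structures slowly. The substrate carries a saturated five-membered ring with one nitrogen, and that nitrogen bears an arylsulfonyl group. C8 is a ring carbon with two hydrogens, and H8 is one of them. C8 is bonded to the ring nitrogen and to the ring carbon that bears the methylated amino nitrogen with its fused bicyclic heteroarene. The phthalimide oxyl has a five-membered imide ring fused to a benzene ring. In that imide ring, N6 stands between the two carbonyl groups and bears O9, which is drawn with an unpaired electron. The new bond H8-O9 forms and C8-H8 breaks. In the product, C8 keeps one hydrogen and carries an unpaired electron.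

We put up two reference lengths: C8-H8 measuring 1.09 Å at the path's start and H8-O9 measuring 0.98 Å at the path's end. How long are these two bonds at the saddle point? The computed structure has lengths of 1.25 Å for H8-O9 and 1.30 Å for C8-H8 at the saddle point.

One further question for the board: what does N6-O9 do, a bond drawn single on both sides? The computation finds N6-O9 of length 1.25 Å in the path's first minimum, N6-O9 measuring 1.33 Å at the saddle point and N6-O9 measuring 1.36 Å at the end of the path.

Now we can turn to our opening question. For the height of the step, barriers count from the complex of both partners, as gas-phase electronic energy.

The neural network potential OrbMol v2 supplied both energies and geometries. The potential was trained to match ωB97M-V/def2-TZVPD. A small network trained on like steps at the potential's target DFT level corrected the electronic energies.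

How high is the climb? We find a 23.3 kcal/mol barrier. The barrier counts from one arrangement and conformer of the partners, and a lower one is not ruled out.

And where does the step finish? The calculation arrives at a reaction energy that comes to 12.5 kcal/mol between the two end minima, where the products stay together as one complex. The electronic energies hold no zero-point energy, while a hydrogen moves in this step.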